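`O=[C:6]=[CH:4]Cl.CO[CH:3]=[C:2]=O`

A chlorine atom sits on C4 and a methoxy group on C3, and each of these two carbons also carries one hydrogen: `O=[C:6]=[CH:4]Cl.CO[CH:3]=[C:2]=O>>CO[C@@H:3]1[C:6](=O)[C@@H:4](Cl)[C:2]1=O`. The step drawn here, read from left to right, is a [2+2] cycloaddition of two ketenes to a cyclobutane-1,3-dione.

What stands on each side of the arrow? On the left are chloroketene and methoxyketene. C6 is the central carbon of chloroketene and C2 that of methoxyketene; each has a double bond to oxygen and a double bond to the carbon bearing the substituent. On the right stands one molecule, a cyclobutanedione with a chlorine atom and a methoxy group on its ring.

Which bonds are new? Two bonds form. C4-C2 forms between the chlorine-bearing carbon and the central carbon of methoxyketene. C6-C3 forms between the central carbon of chloroketene and the methoxy-bearing carbon. These new bonds close a ring of C3, C6, C4 and C2.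

Which bonds are gone? C4-C6 drops to a single bond, and C3-C2 drops to a single bond. C3 and C4 are drawn as stereocentres in the product.

The class is one in which two molecules become one; both reaction energies are taken between the separate, relaxed molecules of the two sides, the reactant side's energy being taken off the product side's; the geometries, the harmonic frequencies and the energies all come from one level, B3LYP-D3(BJ)/def2-SVP in the gas phase. A correction of +3.4 kcal/mol leads from this step's reaction energy of -36.1 kcal/mol in electronic energy to -32.7 kcal/mol with zero-point energy. Zero-point energy is what vibrations hold even at absolute zero; one molecule made from two has more vibrations than the two had together. Taking every class together, over 22,029 computed steps in which two molecules become one, none larger than 28 non-hydrogen atoms, the median of the corrections is +4.5 kcal/mol and four in five fall between +3.4 kcal/mol and +5.6 kcal/mol; where no class is known, add 4.5 kcal/mol to the electronic reaction energy and keep a margin of 1.1 kcal/mol. That margin comes from the classes counted, most of them cycloadditions, and holds less often outside them. In this class by itself 52 steps are counted: a median correction of +3.4 kcal/mol, with four in five from +3.2 kcal/mol to +3.7 kcal/mol; the step told here stands inside that range. The finer rule puts the reaction energy with zero-point energy of a further step of the class at its electronic reaction energy plus 3.4 kcal/mol, margin 0.3 kcal/mol, as far as that range reaches from the median; a margin here is on the correction alone, not on the reaction energy's own accuracy. For this step the coarser estimate is -31.6 kcal/mol, the computed value -32.7 kcal/mol: 1.1 kcal/mol away, inside the coarser rule's margin of 1.1 kcal/mol. With the class's median, -36.1 kcal/mol plus 3.4 kcal/mol, the estimate for this step, -32.7 kcal/mol, meets the computed value to the tenth; here the class's rule comes nearer.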